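A: In `C[Si](C)(C)[C:4]1=[C:9](C#N)[C@H:6]2O[C@@H:7]1[CH:8]=[CH:2]2` the trimethylsilyl group sits on C4 and the cyano group sits on C9. C4 and C9 share one ring double bond, and C2 and C8 share the other. C6 and C7 are the two ring carbons tied to the bridging oxygen; C6 is bonded to C9, and C7 is bonded to C4.

B: And the step as drawn?

A: It is `C[Si](C)(C)[C:4]1=[C:9](C#N)[C@H:6]2O[C@@H:7]1[CH:8]=[CH:2]2>>C[Si](C)(C)[C:4]#[C:9]C#N.o1[cH:6][cH:2][cH:8][cH:7]1`. C6-C9 and C7-C4 break. In the drawn products C4 and C9 share a triple bond, and C6, C2, C8 and C7 are the four carbons of the furan. The step drawn here, read from left to right, is a retro-Diels-Alder loss of an alkyne from a 7-oxanorbornadiene to a furan.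

B: What would one expect from the structures alone?

A: The forecaster reasoned that the cyano group would stabilise developing electron density and radical character at C9. The forecaster concluded that C6-C9 should loosen first. The silyl group was thought to be a weaker stabiliser of an adjacent carbon centre, so C7-C4 should lag.

B: One event or several?

A: The forecaster expected one transition state and no intermediate.

B: And its place on the way?

A: The forecaster reasoned that the furan ring and the triple bond would be gained only once both bonds were largely broken. The forecaster concluded that the transition state should lie late. It guessed a figure for the barrier as well.

B: Then let us walk the path. On what terms?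

A: The setting, unless another is named: electronic energy, B3LYP-D3(BJ)/def2-SVP, the gas phase, with a barrier measured from the minimum at the reactant end of the path. The charges are IAO charges and the bond orders are of Wiberg's kind, in the IAO basis.

B: With C6-C9 and C7-C4 in view, where does the transition state lie?

A: The transition state lies at 42% of the stretch of the path in which the bonds change. Turning to C6-C9 and C7-C4, 42% of the way along the stretch of the path in which the bonds change, the electronic energy at B3LYP-D3(BJ)/def2-SVP in the gas phase lies 26.6 kcal/mol above the minimum at the reactant end of the path; C6-C9 measures 2.18 Å (bond order 0.36), C7-C4 measures 2.05 Å (0.46). On the position of the saddle point, the blind forecast that the transition state would be late does not hold: judged by how far the bond changes have come at the transition state, 56% on average (under 40% early, over 60% late), the transition state is central; the per cent of the stretch says where it lies on the way, which is another measure.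

B: How high is that saddle point?

A: The calculation gives a barrier of 32.9 kcal/mol at ωB97M-V/def2-TZVP//B3LYP-D3(BJ)/def2-SVP in the gas phase, in electronic energy, above the minimum at the reactant end of the path. Next comes a barrier of 26.6 kcal/mol at B3LYP-D3(BJ)/def2-SVP in the gas phase, in electronic energy, above the minimum at the reactant end of the path. The blind forecast of 27.0 kcal/mol for the barrier in electronic energy above the minimum at the reactant end of the path at B3LYP-D3(BJ)/def2-SVP in the gas phase was 0.4 kcal/mol too high, which counts as a hit.

B: Do C6-C9 and C7-C4 change together or one after the other?

A: The blind forecast that C6-C9 would change before C7-C4 along the path has the numbers leaning in its favour: they put C6-C9 ahead, though not by enough on every measure for a firm call. C6-C9 is half changed at 35% of the stretch of the path in which the bonds change, and C7-C4 is half changed at 41% of that stretch.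

B: How many stages does the path have?

A: The blind forecast that the path would run in one stage holds: the path has a single stage.

B: And C6-C9 and C7-C4 at the close of that stretch?

A: 100% of the way along the stretch of the path in which the bonds change, the electronic energy at B3LYP-D3(BJ)/def2-SVP in the gas phase lies 11.7 kcal/mol above the minimum at the reactant end of the path; C6-C9 measures 2.78 Å (bond order 0.04), C7-C4 measures 2.66 Å (0.06). From the point at 100% of that stretch the energy has 10.8 kcal/mol yet to fall to the minimum at the product end of the path. The step carries a reaction energy of 0.9 kcal/mol at B3LYP-D3(BJ)/def2-SVP in the gas phase, in electronic energy, between the minima at the two ends of the path.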